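`N/[CH:6]=[N:9]/[CH2:4][OH:3]`

The bonds of this step change in a ring of four atoms at the saddle point, C6, N9, C4 and O3, and the reaction as drawn is `N/[CH:6]=[N:9]/[CH2:4][OH:3]>>N[CH:6]([N:9]=[CH2:4])[OH:3]`. The bonds that change in this step: a carbon-oxygen bond forms, a carbon-oxygen bond breaks, a carbon-nitrogen single bond becomes a double bond and a carbon-nitrogen double bond becomes a single bond; the members of its class, steps that start from one molecule, drawn from a public data set and recomputed here, share this pattern. The sorting looks at the changing bonds and at which of them share an atom, at nothing beyond in the molecule; the members hold up to 9 non-hydrogen atoms. The reactant `N/[CH:6]=[N:9]/[CH2:4][OH:3]` is an open-chain amidine of five non-hydrogen atoms. C6 carries an amino group and one hydrogen and is doubly bonded to N9. N9 carries no hydrogen, and its second neighbour, C4, is a methylene carbon that bears the hydroxyl oxygen O3. Along the chain, O3 stands two bonds from N9 and three bonds from C6. Reactant and product are neutral isomers, with no formal charge on any atom as drawn. C6-O3 is the new bond, and C4-O3 breaks. In the same step, C6-N9 drops to a single bond and C4-N9 rises to a double bond. The product `[CH2:4]=[N:9][CH:6](N)[OH:3]` is an imine with a terminal methylene end: C4 now bears two hydrogens and a double bond to N9, and C6 now bears the hydroxyl group, the amino group, one hydrogen and a single bond to N9. The two barriers are taken from the minimum at the reactant end of the path; one level serves throughout, B3LYP-D3(BJ)/def2-SVP in the gas phase, for geometries and harmonic frequencies too; in this class one molecule passes through the saddle point. A barrier with zero-point energy is the electronic barrier plus the change in the energy that vibrations retain at absolute zero. -1.8 kcal/mol: that is the correction of this step, whose barrier is 58.9 kcal/mol in electronic energy and 57.1 kcal/mol with zero-point energy. 66 of this class's steps give a median correction of -2.2 kcal/mol; their middle four fifths span -2.8 kcal/mol to -1.3 kcal/mol; the step told here lies inside that range. For a further step of the class: its electronic barrier less 2.2 kcal/mol, margin 0.9 kcal/mol: enough in at least four of five counted steps. Applied here the rule yields 56.7 kcal/mol, the calculation 57.1 kcal/mol; that leaves 0.4 kcal/mol, which is inside the margin.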